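`C[C@@:9]1(C(F)(F)F)[CH2:5][O:2][C:3]1=O>>C[C:9](C(F)(F)F)=[C:3]=O.[CH2:5]=[O:2]`

`C[C@:9]1(c2ccncc2)[CH2:5][O:2][C:3]1=O>>C[C:9](c1ccncc1)=[C:3]=O.[CH2:5]=[O:2]`

Taken from left to right as drawn, the one reaction is a [2+2] cycloreversion of a beta-lactone to a ketene and a carbonyl compound and so is the other.

The trifluoromethyl member and the 4-pyridyl member start from the same kind of four-membered ring, built from C9, C5, O2 and C3, with C3 also carrying the carbonyl oxygen outside the ring. The left-hand side of each reaction is that one molecule. On the right-hand side the ring is gone and two separate molecules stand: a ketene holding C9 and C3, and formaldehyde holding C5 and O2. Two ring bonds break, C9-C5 and O2-C3. The right-hand side has no bond between atoms that are unbonded on the left. What it has are two new double bonds: C9-C3 rises to a double bond in the ketene, and C5-O2 rises to a double bond in formaldehyde. The one thing changed from member to member is the group on C9. In the trifluoromethyl member it is a carbon bearing three fluorines. In the 4-pyridyl member it is a six-membered ring with one nitrogen, joined through the ring carbon opposite that nitrogen. Either group sits directly on C9, an atom whose bonds change: in the ring on the left-hand side, and on the ketene carbon that bears no oxygen on the right-hand side.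

For both members the reaction energy is taken between the separate, relaxed molecules of the two sides, right-hand side less left-hand side; the reaction energies compared are electronic ones, for the gas phase; the same structures, those optimised at B3LYP-D3(BJ)/def2-SVP, are used at both levels; a difference of 1.0 kcal/mol or less is too close to call; above that, the lower reaction energy is the more negative or less positive one. At B3LYP-D3(BJ)/def2-SVP the reaction energy of the trifluoromethyl member is 37.5 kcal/mol and that of the 4-pyridyl member 33.9 kcal/mol; the 4-pyridyl member's reaction energy is the lower of the two, by 3.6 kcal/mol. The reaction energies at B3LYP-D3(BJ)/def2-TZVP are 31.1 kcal/mol (the trifluoromethyl member) and 28.3 kcal/mol (the 4-pyridyl member); the two differ by 2.8 kcal/mol, with the 4-pyridyl member the lower. Run the 4-pyridyl member's reaction forwards and the trifluoromethyl member's backwards, on paper: the energy of that exchange is the 4-pyridyl member's reaction energy less the trifluoromethyl member's. Between B3LYP-D3(BJ)/def2-SVP and B3LYP-D3(BJ)/def2-TZVP the shifts in reaction energy are -6.4 kcal/mol for the trifluoromethyl member, -5.6 kcal/mol for the 4-pyridyl member; the difference reads -3.6 kcal/mol at B3LYP-D3(BJ)/def2-SVP and -2.8 kcal/mol at B3LYP-D3(BJ)/def2-TZVP and so changes by 0.8 kcal/mol. In this class, where 170 pairs of 138 reactions are counted, by size, reaction energies shift by 5.8 kcal/mol in the median and differences change by 0.3 kcal/mol; eight in ten differences change by no more than 0.8 kcal/mol; a lower member is named at B3LYP-D3(BJ)/def2-SVP in 136 pairs; at B3LYP-D3(BJ)/def2-TZVP that member stays lower in 131, gives way in none, and the call is too close in 5; this pair is part of that count. Given a further pair from this class, the difference at B3LYP-D3(BJ)/def2-SVP serves as the estimate at B3LYP-D3(BJ)/def2-TZVP, to within 0.8 kcal/mol eight times out of ten; the lower member stays the lower in 131 of 136 pairs that can be ranked; the 0.3 kcal/mol of a difference compares with 5.8 kcal/mol for a reaction energy on its own: at least double; agreement between the two settings is counted; the accuracy of either level is a separate matter. For this pair the rule is off by 0.8 kcal/mol, a miss within the 0.8 kcal/mol that covers eight pairs in ten; the ranking is the same both times: the 4-pyridyl member lies lower at B3LYP-D3(BJ)/def2-SVP and at B3LYP-D3(BJ)/def2-TZVP.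

How often such an estimate holds was counted on some computed cases of the class; for further cases it may hold less often.

On the same geometries the more reliable ωB97M-V/def2-TZVP gives reaction energies of +38.3 kcal/mol for the trifluoromethyl member and +36.0 kcal/mol for the 4-pyridyl member.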